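The bonds at stake stand in `C[C:9]1=[C:4](c2ncco2)[O:10][C:8](=[O:2])[C:3]1=[O:5]>>C[C:9]([C:4](c1ncco1)=[O:10])=[C:3]=[O:5].[C-:8]#[O+:2]`: O10-C8 and C8-C3 have to break, and no new pair of atoms is joined. Both belong to the ring of five atoms drawn on the left, made up of C9, C4, O10, C8 and C3. C8 carries O2, and that pair leaves as a separate molecule. C8-O2 rises to a triple bond. O10-C4 rises to a double bond, C3-C9 rises to a double bond, and C9-C4 drops to a single bond. As drawn, from left to right, this step is a loss of carbon monoxide from a furan-2,3-dione to an alpha-oxoketene.

The saddle point of this step and the minima on both sides were optimised at B3LYP-D3(BJ)/def2-SVP; every other level in this discussion is a single point on those geometries. Three questions stand open. How high is the barrier at each level? What reaction energy does each level give? How far does each barrier differ from the one at the level of the geometry? What follows is electronic energy at B3LYP-D3(BJ)/def2-SVP in the gas phase wherever nothing else is named, with each barrier counted from the reactant at its lowest located minimum.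

The case opens at the level of the geometry itself, where the step has a 33.1 kcal/mol barrier in electronic energy above the reactant at its lowest located minimum at B3LYP-D3(BJ)/def2-SVP in the gas phase. With the basis set changed alone, the calculation has a 29.5 kcal/mol barrier in electronic energy above the reactant at its lowest located minimum at B3LYP-D3(BJ)/def2-TZVP//B3LYP-D3(BJ)/def2-SVP in the gas phase. A second functional comes next. Its first single point yields a 34.1 kcal/mol barrier in electronic energy above the reactant at its lowest located minimum at M06-2X/6-31G(d)//B3LYP-D3(BJ)/def2-SVP in the gas phase. Its other single point returns a 31.4 kcal/mol barrier in electronic energy above the reactant at its lowest located minimum at M06-2X/6-311+G(d,p)//B3LYP-D3(BJ)/def2-SVP in the gas phase. A third functional closes the series. One of its single points gives a 37.7 kcal/mol barrier in electronic energy above the reactant at its lowest located minimum at ωB97X-D/def2-SVP//B3LYP-D3(BJ)/def2-SVP in the gas phase. The other gives a 34.3 kcal/mol barrier in electronic energy above the reactant at its lowest located minimum at ωB97X-D/def2-TZVP//B3LYP-D3(BJ)/def2-SVP in the gas phase.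

Now the reaction energies, which compare `CC1=C(c2ncco2)OC(=O)C1=O` with `CC(=C=O)C(=O)c1ncco1` and `[C-]#[O+]`. For the level of the geometry and the single point beside it, the step carries a 24.9 kcal/mol reaction energy in electronic energy between the separate, relaxed molecules of the two sides at B3LYP-D3(BJ)/def2-SVP in the gas phase and an 18.0 kcal/mol reaction energy in electronic energy between the separate, relaxed molecules of the two sides at B3LYP-D3(BJ)/def2-TZVP//B3LYP-D3(BJ)/def2-SVP in the gas phase. The two levels of the second functional give a 22.5 kcal/mol reaction energy in electronic energy between the separate, relaxed molecules of the two sides at M06-2X/6-31G(d)//B3LYP-D3(BJ)/def2-SVP in the gas phase and a 16.0 kcal/mol reaction energy in electronic energy between the separate, relaxed molecules of the two sides at M06-2X/6-311+G(d,p)//B3LYP-D3(BJ)/def2-SVP in the gas phase. Those of the third functional give a 26.0 kcal/mol reaction energy in electronic energy between the separate, relaxed molecules of the two sides at ωB97X-D/def2-SVP//B3LYP-D3(BJ)/def2-SVP in the gas phase and a 19.6 kcal/mol reaction energy in electronic energy between the separate, relaxed molecules of the two sides at ωB97X-D/def2-TZVP//B3LYP-D3(BJ)/def2-SVP in the gas phase.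

What remains is the distance of each single point from the level of the geometry, taken for the barrier and in the order used so far. Set against B3LYP-D3(BJ)/def2-SVP, B3LYP-D3(BJ)/def2-TZVP//B3LYP-D3(BJ)/def2-SVP lowers the barrier, counted from the reactant at its lowest located minimum, by 3.6 kcal/mol, both in electronic energy in the gas phase. On the second functional's side, set against B3LYP-D3(BJ)/def2-SVP, M06-2X/6-311+G(d,p)//B3LYP-D3(BJ)/def2-SVP lowers the barrier, counted from the reactant at its lowest located minimum, by 1.7 kcal/mol, both in electronic energy in the gas phase. With the third functional, set against B3LYP-D3(BJ)/def2-SVP, ωB97X-D/def2-SVP//B3LYP-D3(BJ)/def2-SVP raises the barrier, counted from the reactant at its lowest located minimum, by 4.6 kcal/mol, both in electronic energy in the gas phase. Finally, set against B3LYP-D3(BJ)/def2-SVP, ωB97X-D/def2-TZVP//B3LYP-D3(BJ)/def2-SVP raises the barrier, counted from the reactant at its lowest located minimum, by 1.2 kcal/mol, both in electronic energy in the gas phase.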